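On the left of `CCC[C:5]#[N+:8][S-:4].C/[N:1]=[CH:6]/CC(F)F>>CCC[C:5]1=[N:8][S:4][N:1](C)[C@@H:6]1CC(F)F`, C5 carries a propyl chain and is triple-bonded to N8, and N8 in turn carries S4. N8 has a formal positive charge, S4 a formal negative one. In the second molecule a double bond joins N1 to C6: N1 carries a methyl group, while C6 carries a hydrogen and a difluoroethyl chain.

The right side shows what must change. C5-C6 is a new bond, and S4-N1 is a new bond. C6-N1 drops to a single bond, and C5-N8 is drawn double in place of triple. The product is a five-membered ring. The step drawn here, read from left to right, is a 1,3-dipolar cycloaddition of a nitrile sulfide to an imine. This way round is one of two ways in which these two partners could add; calculation alone does not settle which way such partners take in an experiment.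

How high is the saddle point between the two ends of this path, and what does a number for it count from? A barrier needs its terms fixed. Energies are given in electronic energy at ωB97M-V/def2-TZVP//B3LYP-D3(BJ)/def2-SVP in the gas phase and a barrier is counted from the separated molecules, unless something else is named. For this saddle point the calculation finds a barrier that comes to 16.5 kcal/mol in electronic energy above the separated molecules at ωB97M-V/def2-TZVP//B3LYP-D3(BJ)/def2-SVP in the gas phase.

Does the count have a second starting point? The reactant end of the path is a minimum of its own, the complex of the two partners. The same saddle point carries a barrier that comes to 23.5 kcal/mol in electronic energy above the complex of the two partners at ωB97M-V/def2-TZVP//B3LYP-D3(BJ)/def2-SVP in the gas phase.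

How far apart do the two zeros lie where the geometries were optimised? Counted from the complex of the two partners the barrier in electronic energy at B3LYP-D3(BJ)/def2-SVP in the gas phase is 10.1 kcal/mol higher than counted from the separated molecules. Keep basis-set superposition in mind: with a double-zeta basis, partners that sit close use each other's basis functions, so the complex and the saddle point both come out a few kcal/mol too low relative to the separated molecules.

What happens when the structures stay fixed and the energy alone is taken by other methods? Side by side, one set of structures, the saddle point and the minima on both sides as optimised at B3LYP-D3(BJ)/def2-SVP, gives a barrier in electronic energy above the separated molecules in the gas phase of 9.5 kcal/mol at B3LYP-D3(BJ)/def2-SVP, 14.5 kcal/mol at B3LYP-D3(BJ)/def2-TZVP, 15.4 kcal/mol at M06-2X/6-31G(d), 18.8 kcal/mol at ωB97X-D/def2-TZVP and 16.5 kcal/mol at ωB97M-V/def2-TZVP. Each of these can be held against the level that produced the geometries. With B3LYP-D3(BJ)/def2-SVP as the reference, B3LYP-D3(BJ)/def2-TZVP//B3LYP-D3(BJ)/def2-SVP gives a barrier, counted from the separated molecules, that is 5.0 kcal/mol higher, in electronic energy in the gas phase. Next, with B3LYP-D3(BJ)/def2-SVP as the reference, M06-2X/6-31G(d)//B3LYP-D3(BJ)/def2-SVP gives a barrier, counted from the separated molecules, that is 5.9 kcal/mol higher, in electronic energy in the gas phase. And with B3LYP-D3(BJ)/def2-SVP as the reference, ωB97X-D/def2-TZVP//B3LYP-D3(BJ)/def2-SVP gives a barrier, counted from the separated molecules, that is 9.3 kcal/mol higher, in electronic energy in the gas phase.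

Does a surrounding continuum change the count as well? Two solvents enter here, each under two models. For the first solvent, going from the gas phase to a conductor-like polarizable continuum model of acetonitrile at B3LYP-D3(BJ)/def2-SVP, in electronic energy, raises the barrier, counted from the separated molecules, by 4.5 kcal/mol, and going from the gas phase to the SMD (solvation model based on density) continuum model of acetonitrile at B3LYP-D3(BJ)/def2-SVP, in electronic energy, raises the barrier, counted from the separated molecules, by 4.9 kcal/mol. For the second, going from the gas phase to a conductor-like polarizable continuum model of toluene at B3LYP-D3(BJ)/def2-SVP, in electronic energy, raises the barrier, counted from the separated molecules, by 2.5 kcal/mol, and going from the gas phase to the SMD (solvation model based on density) continuum model of toluene at B3LYP-D3(BJ)/def2-SVP, in electronic energy, raises the barrier, counted from the separated molecules, by 3.4 kcal/mol.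

Where does the step lead, once the ring has closed? The path shows a -17.9 kcal/mol reaction energy in electronic energy between the minima at the two ends of the path at B3LYP-D3(BJ)/def2-SVP in the gas phase. The step has a -27.7 kcal/mol reaction energy in electronic energy between the minima at the two ends of the path at ωB97M-V/def2-TZVP//B3LYP-D3(BJ)/def2-SVP in the gas phase.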